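`COC(=O)[C:2]#[N+:4][N-:1]C.FC(F)C[C:9]#[CH:6]`

At the transition state the reacting atoms form a ring of five atoms, and that ring goes on the board straight away: C2, N4, N1, C9, C6, and back to C2. Three of its links exist already in the two partners, and two have to be made. Here is the step as drawn, left side to right side: `COC(=O)[C:2]#[N+:4][N-:1]C.FC(F)C[C:9]#[CH:6]>>COC(=O)[c:2]1[n:4][n:1](C)[c:9](CC(F)F)[cH:6]1`. The step drawn here, read from left to right, is a 1,3-dipolar cycloaddition of a nitrile imine to an alkyne.

Let us read the left side atom by atom. In the one partner C2 carries the ester group and is joined by a triple bond to N4, which bears a formal positive charge. N4 is joined to N1, which bears a formal negative charge and the methyl group. In the other partner C6 is the terminal carbon with its hydrogen, joined by a triple bond to C9, and C9 carries the chain that ends in two fluorine atoms. On the right side C2 is bonded to C6 and N1 is bonded to C9, so two bonds form, C2-C6 and N1-C9, and the ring closes. The ester group stays on C2, the methyl group on N1 and the fluorinated chain on C9.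

Two things stay open for us: the place of the transition state and the order in which the two new bonds change. We fix our terms for the walk along the path. Unless something else is named, an energy here is an electronic energy at B3LYP-D3(BJ)/def2-SVP in the gas phase and a barrier is counted from the complex of the two partners. Charges are IAO charges and bond orders are Wiberg bond orders in the IAO basis.

Where does the transition state lie? The transition state lies at 18% of the stretch of the path in which the bonds change. There we put our finger on C2 and C6, and on N1 and C9: the point at 18% of the stretch of the path in which the bonds change has an electronic energy at B3LYP-D3(BJ)/def2-SVP in the gas phase of 8.4 kcal/mol above the complex of the two partners, with 2.28 Å for C2-C6 (bond order 0.22), 2.54 Å for N1-C9 (0.14).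

How high is the climb? The calculation gives an 8.4 kcal/mol barrier at B3LYP-D3(BJ)/def2-SVP in the gas phase, in electronic energy, above the complex of the two partners. Beside it stands an 11.1 kcal/mol barrier at ωB97M-V/def2-TZVP//B3LYP-D3(BJ)/def2-SVP in the gas phase, in electronic energy, above the complex of the two partners.

How far have the forming bonds come at the saddle point? The two forming bonds have made 14% of their change in bond order at the transition state, on average: by that measure (under 40% early, over 60% late) it is early; where it lies on the way, in per cent of the stretch, is another measure.

Do C2-C6 and N1-C9 change together, or one after the other? Along the path N1-C9 lags behind C2-C6. C2-C6 reaches half of its change at 41% of the stretch of the path in which the bonds change, and N1-C9 reaches half of its change at 59% of that stretch. The path has a single stage.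

Now we move along the path and read C2-C6 and N1-C9 again: the point at 50% of the stretch of the path in which the bonds change has an electronic energy at B3LYP-D3(BJ)/def2-SVP in the gas phase of 11.9 kcal/mol below the complex of the two partners, with 1.75 Å for C2-C6 (bond order 0.83), 2.25 Å for N1-C9 (0.50). The point at 50% of that stretch is not the path's end: its energy stands 96.1 kcal/mol above the minimum at the product end of the path. For the step as a whole, the calculation has a reaction energy of -108.0 kcal/mol at B3LYP-D3(BJ)/def2-SVP in the gas phase, in electronic energy, between the minima at the two ends of the path.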